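What barrier does the step `C[C@H:4]1[C:2](=[O:7])[CH2:5][CH:9]=[C:1]1c1ccccc1F>>C/[CH:4]=[C:1](\c1ccccc1F)[CH:9]=[CH2:5].[C-:2]#[O+:7]` have at each of three levels of theory, and how far do the numbers differ from level to level?

Two bonds have to break, C4-C2 and C5-C2, and no new bond forms. Both breaking bonds belong to C2, the ketone carbon, which carries O7 and leaves the ring with it. The remaining changes are changes of order: C2-O7 rises to a triple bond, C4-C1 rises to a double bond, C9-C5 rises to a double bond, and C1-C9 drops to a single bond. In the reactant as drawn, C4, C2, C5, C9 and C1 make a five-membered ring, with a methyl group on C4 and a fluorophenyl ring on C1. In the product those two groups stay where they are, on an open chain of four carbons, C4, C1, C9 and C5. The step drawn here, read from left to right, is a cheletropic loss of carbon monoxide from a cyclic ketone to a diene.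

The saddle point and the minima on both sides were optimised at B3LYP-D3(BJ)/def2-SVP. Each of B3LYP-D3(BJ)/def2-TZVP and ωB97M-V/def2-TZVP is a single point on those geometries. What barrier stands at the geometry's own level? What do the two single points give for this one saddle point? What reaction energy goes with each? And by how much does each barrier differ from the first?

Unless something else is named, an energy here is an electronic energy at B3LYP-D3(BJ)/def2-SVP in the gas phase, and a barrier is counted from the reactant at its lowest located minimum.

The calculation finds a 52.9 kcal/mol barrier in electronic energy above the reactant at its lowest located minimum at B3LYP-D3(BJ)/def2-SVP in the gas phase. The first single point gives a 49.0 kcal/mol barrier in electronic energy above the reactant at its lowest located minimum at B3LYP-D3(BJ)/def2-TZVP//B3LYP-D3(BJ)/def2-SVP in the gas phase. The second single point gives a 55.1 kcal/mol barrier in electronic energy above the reactant at its lowest located minimum at ωB97M-V/def2-TZVP//B3LYP-D3(BJ)/def2-SVP in the gas phase.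

Now the two sides of the step, with the diene `C=C/C(=C/C)c1ccccc1F` and carbon monoxide `[C-]#[O+]` apart from each other. Here the calculation has a reaction energy in electronic energy between the separate, relaxed molecules of the two sides at B3LYP-D3(BJ)/def2-SVP in the gas phase that comes to 30.4 kcal/mol. The first single point brings a reaction energy in electronic energy between the separate, relaxed molecules of the two sides at B3LYP-D3(BJ)/def2-TZVP//B3LYP-D3(BJ)/def2-SVP in the gas phase that comes to 23.4 kcal/mol. The second single point brings a reaction energy in electronic energy between the separate, relaxed molecules of the two sides at ωB97M-V/def2-TZVP//B3LYP-D3(BJ)/def2-SVP in the gas phase that comes to 25.1 kcal/mol.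

What remains is the shift of each barrier against the geometry's own level, taken in the same order. In electronic energy in the gas phase, the change from B3LYP-D3(BJ)/def2-SVP to B3LYP-D3(BJ)/def2-TZVP//B3LYP-D3(BJ)/def2-SVP lowers the barrier, counted from the reactant at its lowest located minimum, by 3.9 kcal/mol. For the other single point, in electronic energy in the gas phase, the change from B3LYP-D3(BJ)/def2-SVP to ωB97M-V/def2-TZVP//B3LYP-D3(BJ)/def2-SVP raises the barrier, counted from the reactant at its lowest located minimum, by 2.1 kcal/mol.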